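A: As drawn, `CC(C)O[CH2:2][CH2:9][O:7][CH:6]=[O:4]>>CC(C)O[CH:2]=[CH2:9].[O:7]=[CH:6][OH:4]` has an isopropoxy group on C2, and C2 also bears H2. C9 sits next to C2 and holds O7, which links it to C6, and C6 carries O4.

B: And the other member?

A: `COC(=O)c1ccc([CH2:2][CH2:9][O:7][CH:6]=[O:4])cc1` keeps the same chain and puts a 4-(methoxycarbonyl)phenyl group on C2 in place of the isopropoxy group.

B: Where does that group stand relative to the reacting atoms?

A: Directly on one of them. H2-O4 forms, H2-C2 breaks and C9-O7 breaks, while C2-C9 and C6-O7 rise to double bonds and C6-O4 drops to a single bond. The reacting atoms form a ring of six atoms, and the varied group sits on C2, the carbon that gives up H2.

B: What would one expect from the structures alone?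

A: The forecaster reasoned that the aryl ring would spread out the negative character left on C2 as H2 departs. It expected the para ester group to sharpen that effect. Conjugation of the forming double bond with the ring should also help at the saddle point. The forecaster argued that the isopropoxy oxygen would make H2 less willing to leave and would destabilise the positive charge developing on C9. It thought the conjugation in the forming enol ether would come late and compensate only in part. The forecaster concluded that the 4-(methoxycarbonyl)phenyl member would have the lower barrier, and it also guessed the size of the gap. Energies are given in electronic energy at ωB97M-V/def2-TZVP//B3LYP-D3(BJ)/def2-SVP in the gas phase, unless something else is named, and a barrier is counted from the reactant at its lowest located minimum. The blind forecast that the 4-(methoxycarbonyl)phenyl member would have the lower barrier holds: the barrier in electronic energy above the reactant at its lowest located minimum at ωB97M-V/def2-TZVP//B3LYP-D3(BJ)/def2-SVP in the gas phase for the 4-(methoxycarbonyl)phenyl member, 49.8 kcal/mol, is lower than that for the isopropoxy member, 55.1 kcal/mol. As to the size of the gap, the blind forecast of 3.0 kcal/mol for the gap by which the 4-(methoxycarbonyl)phenyl member would lie below the other, both barriers taken in electronic energy above the reactant at its lowest located minimum at ωB97M-V/def2-TZVP//B3LYP-D3(BJ)/def2-SVP in the gas phase, came out 2.3 kcal/mol too small.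

B: What separates the two barriers?

A: In the calculation, the barrier in electronic energy above the reactant at its lowest located minimum at ωB97M-V/def2-TZVP//B3LYP-D3(BJ)/def2-SVP in the gas phase of the isopropoxy member lies 5.3 kcal/mol above that of the 4-(methoxycarbonyl)phenyl member.

B: Now the transition states. How far have the bonds come in each?

A: By bond order is meant the Wiberg bond order in the IAO basis, by charge the IAO charge, at B3LYP-D3(BJ)/def2-SVP. In the two optimised structures, the mean share of their change in bond order that the three forming and breaking bonds have made at the transition state of the 4-(methoxycarbonyl)phenyl member, 54%, and that at the transition state of the isopropoxy member, 52%, are about the same. Along the path, the transition state is central in both members.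

B: How evenly do the bonds change?

A: Here the synchronicity at the transition state of the 4-(methoxycarbonyl)phenyl member, 0.96, is larger than that at the transition state of the isopropoxy member, 0.90. Within the aryl-bearing structure, at the transition state of the 4-(methoxycarbonyl)phenyl member, C9-O7 and H2-O4 are about equally far along.

B: The group sits on C2. The next bond to ask about is H2-C2. What charges stand at its two ends?

A: The charge on C2 at the transition state of the 4-(methoxycarbonyl)phenyl member, -0.34 e, is more negative than that at the transition state of the isopropoxy member, -0.10 e. At the other end of that bond, the charge on H2 at the transition state of the isopropoxy member, 0.26 e, is more negative than that at the transition state of the 4-(methoxycarbonyl)phenyl member, 0.29 e.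

B: And at the two ends of C9-O7?

A: At C9 the calculation shows -0.07 e on C9 at the transition state of the isopropoxy member beside -0.05 e on C9 at the transition state of the 4-(methoxycarbonyl)phenyl member. On the oxygen of that bond, the charge on O7 at the transition state of the isopropoxy member, -0.45 e, is more negative than that at the transition state of the 4-(methoxycarbonyl)phenyl member, -0.42 e.

B: Where does the step end?

A: The reaction energy in electronic energy between the separate, relaxed molecules of the two sides at ωB97M-V/def2-TZVP//B3LYP-D3(BJ)/def2-SVP in the gas phase for the 4-(methoxycarbonyl)phenyl member, 16.2 kcal/mol, is higher than that for the isopropoxy member, 12.6 kcal/mol.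

B: That leaves H2-O4. What charge sits on O4, the atom that takes up H2?

A: The charge on O4 at the transition state of the isopropoxy member, -0.48 e, is more negative than that at the transition state of the 4-(methoxycarbonyl)phenyl member, -0.44 e.

B: Does the charge on O4 at the transition state go along with the barrier here?

A: In this pair the lower barrier in electronic energy above the reactant at its lowest located minimum at ωB97M-V/def2-TZVP//B3LYP-D3(BJ)/def2-SVP in the gas phase goes with the less negative charge on O4 at the transition state.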